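The bonds at stake in `N#C[C:1]1(C#N)[CH2:5][N:9]1c1ccccc1>>N#C[C-:1](C#N)[N+:9](c1ccccc1)=[CH2:5]` are C1-C5 and N9-C5. The reactant is a neutral three-membered ring built from two carbons and one nitrogen, with C1, C5 and N9 as its corners. C1 is a ring carbon that bears two cyano groups and no hydrogen. C5, the other ring carbon, is a methylene group with no substituent. N9 is the ring nitrogen, and its third bond goes to a phenyl group, which leaves it without a hydrogen. The step has a single reactant and a single product, and the two are isomers. C1-C5 breaks, the three-membered ring is lost, and C1 and C5 end up as the two outer atoms of an open chain with N9 at its centre. N9-C5 rises to a double bond. C5 is now a methylene end, N9 bears a formal positive charge, and C1 bears a formal negative charge, on neighbouring atoms in a molecule that remains neutral overall.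

This reaction's class has a card (the numbers of one class's reactions, counted together), which rests on 49 reactions of our own computing; each is, as drawn, a ring opening of an aziridine to an azomethine ylide; they all start from an aziridine-2,2-dicarbonitrile with an aryl or hetaryl group on nitrogen. All energies here are electronic, at ωB97M-V/def2-TZVP//B3LYP-D3(BJ)/def2-SVP in the gas phase, and a barrier is measured from the minimum at the reactant end of the path. Eight of ten barriers of the card lie between 32.1 kcal/mol and 33.5 kcal/mol; the median is 32.6 kcal/mol. How far the median of the others carries as an estimate, the members show: left out in turn and given it, they are missed by 0.6 kcal/mol on the mean; for 98% of them it lies within two kcal/mol. The card's estimate for this reaction, made without it, comes to 32.6 kcal/mol. This reaction's calculated barrier is 32.3 kcal/mol. This barrier lies inside the span in which eight of ten of the card's barriers lie. 0.3 kcal/mol too high: so the estimate came out, a miss smaller than the card's mean error of 0.6 kcal/mol. At the saddle point, for C1-C5 the card's middle eight tenths run from 2.00 Å to 2.02 Å, the card's estimate is 2.01 Å, the calculated length 2.00 Å.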